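The substituents of both partners sit directly on the reacting atoms. In `C/[N+:2]([CH2-:9])=[CH:5]/[C:1](C)=O.C1COC([C:3]#[CH:8])O1>>C[N:2]1[CH2:9][CH:8]=[C:3](C2OCCO2)[C@@H:5]1[C:1](C)=O`, C5 bears a hydrogen and the acetyl group, whose carbonyl carbon is C1, and it is drawn doubly bonded to N2. N2 carries a methyl group and the formal positive charge, and its other carbon neighbour, the methylene end C9, carries the formal negative charge. In the second partner, C3 bears a cyclic acetal group and C8 bears a hydrogen. That acetal group is a five-membered ring with two oxygen atoms, attached through the carbon between them. Two bonds form, C5-C3 and C9-C8, and C3-C8 is drawn triple on the left and double on the right, while N2-C5 goes from double to single. The product contains a new five-membered ring of one nitrogen and four carbon atoms. As drawn, from left to right, this step is a 1,3-dipolar cycloaddition of an azomethine ylide to an alkyne.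

How high is the climb from the complex of the two partners to the saddle point, and which number does "the barrier" denote when one saddle point can be quoted in several kinds of energy? A convention comes first: energies are given in electronic energy at ωB97M-V/def2-TZVP//B3LYP-D3(BJ)/def2-SVP in the gas phase and a barrier is counted from the complex of the two partners, unless something else is named. For this saddle point, the calculation arrives at a barrier that comes to 9.9 kcal/mol in electronic energy above the complex of the two partners at ωB97M-V/def2-TZVP//B3LYP-D3(BJ)/def2-SVP in the gas phase. The first correction to the bare electronic energy is the zero-point energy. With it included, the step has a barrier that comes to 10.0 kcal/mol in electronic energy with zero-point energy above the complex of the two partners at ωB97M-V/def2-TZVP//B3LYP-D3(BJ)/def2-SVP in the gas phase. At B3LYP-D3(BJ)/def2-SVP in the gas phase, electronic energy with zero-point energy in place of electronic energy moves the barrier, counted from the complex of the two partners, by 0.1 kcal/mol: the two values count as about the same. Enthalpy is the next kind of energy, and here the step has a barrier that comes to 9.2 kcal/mol in enthalpy above the complex of the two partners at ωB97M-V/def2-TZVP//B3LYP-D3(BJ)/def2-SVP in the gas phase. At B3LYP-D3(BJ)/def2-SVP in the gas phase, enthalpy in place of electronic energy moves the barrier, counted from the complex of the two partners, by 0.7 kcal/mol: the two values count as about the same. Free energy with every vibration treated as harmonic gives a barrier that comes to 11.9 kcal/mol in free energy (harmonic, 1 atm) above the complex of the two partners at ωB97M-V/def2-TZVP//B3LYP-D3(BJ)/def2-SVP in the gas phase. At B3LYP-D3(BJ)/def2-SVP in the gas phase, free energy (harmonic, 1 atm) in place of electronic energy raises the barrier, counted from the complex of the two partners, by 2.0 kcal/mol.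

The treatment of low modes after Grimme places the entropy of each vibration between that of a harmonic oscillator and that of a free rotor, nearer the rotor the softer the vibration, and it leaves zero-point energy and enthalpy harmonic. This treatment yields a barrier that comes to 11.1 kcal/mol in free energy (low modes after Grimme, 1 atm) above the complex of the two partners at ωB97M-V/def2-TZVP//B3LYP-D3(BJ)/def2-SVP in the gas phase. At B3LYP-D3(BJ)/def2-SVP in the gas phase, free energy (low modes after Grimme, 1 atm) in place of electronic energy raises the barrier, counted from the complex of the two partners, by 1.2 kcal/mol.

The standard state is the remaining choice. With harmonic vibrations, the other standard state gives a barrier that comes to 11.9 kcal/mol in free energy (harmonic, 1 M) above the complex of the two partners at ωB97M-V/def2-TZVP//B3LYP-D3(BJ)/def2-SVP in the gas phase. With the low modes after Grimme, it gives a barrier that comes to 11.1 kcal/mol in free energy (low modes after Grimme, 1 M) above the complex of the two partners at ωB97M-V/def2-TZVP//B3LYP-D3(BJ)/def2-SVP in the gas phase.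

Beyond the saddle point, the path leads to the product. The step has a reaction energy that comes to -65.3 kcal/mol in electronic energy between the minima at the two ends of the path at ωB97M-V/def2-TZVP//B3LYP-D3(BJ)/def2-SVP in the gas phase. The same minima have a reaction energy that comes to -61.0 kcal/mol in electronic energy between the minima at the two ends of the path at B3LYP-D3(BJ)/def2-SVP in the gas phase.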